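On seeing `[H]/[N:3]=[C:4](\N)[C:8]1(C)C[CH:5]1C[CH3:1]>>C[C:8](C[CH:5]1C[CH2:1]1)=[C:4](N)[NH2:3]`, the forecaster thought of a cyclic rearrangement of the ene type. The reactant carries a three-membered ring made of C8, C5 and a methylene carbon. C8 bears a methyl group and C4, and C4 is doubly bonded to N3 and singly bonded to an amino nitrogen. C5 bears an ethyl chain that ends in the methyl carbon C1. Two bonds form, C5-C1 and N3-H1, and two break, C1-H1 and C5-C8. C4-N3 drops to a single bond and C4-C8 rises to a double bond. The product again holds a three-membered ring, now made of C5, C1 and the carbon between them in the former ethyl chain. The reacting atoms C1, H1, N3, C4, C8 and C5 form a ring of six atoms at the transition state.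

The forecaster expected the cost of the step to come from the hydrogen and from the new ring. It reasoned that H1 would have to leave an unactivated methyl group. The forecaster reasoned that the C1-H1 bond would be strong and would have to stretch substantially. C1 should be poorly placed to reach C5 across the flexible ethyl chain. The forecaster argued that the new ring would largely pay back what the opening of the old ring released. It reasoned that one three-membered ring would trade for another and that a carbon-hydrogen bond would trade for a nitrogen-hydrogen bond. It concluded that the two ends of the path should lie roughly level. The transition state should then sit near the middle of the path, with the hydrogen partway across and the new C5-C1 bond still long.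

The calculation can now speak, and the energy comes before the geometry. Barriers are counted from the minimum at the reactant end of the path; unless something else is named they are given in electronic energy, in the gas phase, at ωB97M-V/def2-TZVP//B3LYP-D3(BJ)/def2-SVP. Keeping the structures of the saddle point and of the minima on both sides as B3LYP-D3(BJ)/def2-SVP gave them, the barrier in electronic energy above the minimum at the reactant end of the path in the gas phase is 76.2 kcal/mol at B3LYP-D3(BJ)/def2-SVP, 85.4 kcal/mol at M06-2X/def2-TZVP and 85.0 kcal/mol at ωB97M-V/def2-TZVP. On the barrier, the blind forecast of 58.0 kcal/mol for the barrier in electronic energy above the minimum at the reactant end of the path at ωB97M-V/def2-TZVP//B3LYP-D3(BJ)/def2-SVP in the gas phase lies 27.0 kcal/mol under the calculated value. For the step as a whole, the calculation has a reaction energy of 13.3 kcal/mol in electronic energy between the minima at the two ends of the path at ωB97M-V/def2-TZVP//B3LYP-D3(BJ)/def2-SVP in the gas phase. At this level of theory, the step is more uphill than the forecaster's guess of roughly level ends.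

The geometry comes next, along with the electronic description of the bonds. The charges are IAO charges and the bond orders are of Wiberg's kind, in the IAO basis, at B3LYP-D3(BJ)/def2-SVP. Of the four bonds that form or break, two meet at H1 and two meet at C5. The carbon side of the hydrogen transfer begins with C1-H1 measuring 1.10 Å at the reactant end of the path, and the saddle point has C1-H1 measuring 1.36 Å at the transition state. The forecast of 1.38 Å for C1-H1 is 0.02 Å longer than the calculated value and counts as a hit. On the nitrogen side, the saddle point has N3-H1 measuring 1.33 Å, and the product has N3-H1 measuring 1.01 Å at the product end of the path.

Then come the two bonds at C5. The new ring has C5-C1 measuring 1.50 Å, and the saddle point has C5-C1 measuring 2.13 Å at the transition state. The forecast of 2.25 Å for C5-C1 is 0.12 Å longer than the calculated value and counts as a hit. The old ring begins with C5-C8 measuring 1.53 Å at the reactant end of the path, and the saddle point has C5-C8 measuring 2.33 Å at the transition state.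

Bond orders take up the same bonds and add the two around C4. The pair at H1 has a C1-H1 bond order of 0.49 and an N3-H1 bond order of 0.42. The pair at C5 has a C5-C1 bond order of 0.35 and a C5-C8 bond order of 0.27. Around C4 the saddle point has a C4-N3 bond order of 1.34 and a C4-C8 bond order of 1.40.

The charges on the atoms in transit give a further view of the same structure. The migrating hydrogen carries a charge of 0.13 e on H1 at the reactant end of the path and a charge of 0.20 e on H1 at the transition state. The two ends of the breaking ring bond carry a charge of -0.10 e on C5 at the reactant end of the path and a charge of -0.01 e on C5 at the transition state, and a charge of -0.01 e on C8 at the reactant end of the path and a charge of -0.11 e on C8 at the transition state.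

How far has each bond come on its way? C1-H1 has covered 49% of the way to its product bond order, and N3-H1 has covered 46% of the way to its product bond order. For the two carbon-carbon bonds at C5, C5-C1 has covered 35% of the way to its product bond order, and C5-C8 has covered 71% of the way to its product bond order. At the transition state, C5-C1 is less advanced than C5-C8, and at the transition state, C1-H1 is less advanced than C5-C8. Along the path the bonds change in one stage. On average the four forming and breaking bonds stand at 50% of their change in bond order at the transition state. As to the position of the saddle point on the path, the blind forecast that the transition state would be central holds: this is a central transition state.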